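`CO[C:1](=[CH2:3])[O:4][CH2:8]/[CH:6]=[CH:2]/c1ccccc1F>>CO[C:1]([CH2:3][C@H:2](c1ccccc1F)[CH:6]=[CH2:8])=[O:4]`

`CO[C:1](=[CH2:3])[O:4][CH2:8]/[CH:6]=[CH:2]/C1OCCO1>>CO[C:1]([CH2:3][C@@H:2](C1OCCO1)[CH:6]=[CH2:8])=[O:4]`

Taken from left to right as drawn, the one reaction is a Claisen-type [3,3]-sigmatropic rearrangement of an allyl vinyl or allyl aryl ether, sulfide or amine and so is the other.

Same in both members: six labelled atoms in one chain, C3, C1, O4, C8, C6, C2, and a methoxy group on C1. The left-hand side of each reaction is a single molecule: C3 is a terminal methylene double-bonded to C1, O4 joins C1 to the methylene C8, C8 is bonded to C6, and C6 is double-bonded to C2, drawn trans. The right-hand side is again a single molecule, a methyl ester with C1 as its carbonyl carbon and O4 as its carbonyl oxygen. There C3 is a methylene between C1 and C2, and C6 and C8 make up a vinyl group on C2. Between the two sides, C3-C2 forms and O4-C8 breaks. C1-O4 rises to a double bond, C8-C6 rises to a double bond, C3-C1 drops to a single bond and C6-C2 drops to a single bond. The one change between the members is the group on C2. The 2-fluorophenyl member has a benzene ring there, bonded through one ring carbon, with fluorine on the neighbouring ring carbon. The 1,3-dioxolan-2-yl member has a five-membered ring with two oxygens, bonded through the ring carbon between them. On both sides of each reaction that group sits directly on C2, an atom whose bonds change: on the left at the alkene end, on the right on a stereocentre that also carries C3 and C6.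

A difference of 1.0 kcal/mol or less is too close to call; above that, the lower reaction energy is the more negative or less positive one; neither the kind of energy nor the medium changes: each number is an electronic reaction energy in the gas phase; for both members the reaction energy is taken between the reactant and the product, each at its lowest located minimum, right-hand side less left-hand side; reactants and products keep the structures optimised at B3LYP-D3(BJ)/def2-SVP, at whichever level their energy is computed.

The 2-fluorophenyl member's reaction energy at M06-2X/def2-TZVP amounts to -29.2 kcal/mol, the 1,3-dioxolan-2-yl member's to -34.6 kcal/mol: a difference of 5.4 kcal/mol, and the 1,3-dioxolan-2-yl member lies lower.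

At ωB97M-V/def2-TZVP the 2-fluorophenyl member shows a reaction energy of -33.0 kcal/mol, the 1,3-dioxolan-2-yl member one of -37.7 kcal/mol; the two differ by 4.7 kcal/mol, with the 1,3-dioxolan-2-yl member the lower.

On paper, the 1,3-dioxolan-2-yl member's reaction forwards and the 2-fluorophenyl member's backwards add up to an exchange, whose energy is the 1,3-dioxolan-2-yl member's reaction energy less the 2-fluorophenyl member's.

From M06-2X/def2-TZVP to ωB97M-V/def2-TZVP, -3.8 kcal/mol is the shift of the 2-fluorophenyl member's reaction energy and -3.1 kcal/mol that of the 1,3-dioxolan-2-yl member's; the difference reads -5.4 kcal/mol at M06-2X/def2-TZVP and -4.7 kcal/mol at ωB97M-V/def2-TZVP and so changes by 0.7 kcal/mol.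

For 1,459 pairs from 1,490 reactions of the class, one reaction energy shifts by 2.6 kcal/mol and a pair's difference by 0.3 kcal/mol (median sizes); in eight pairs out of ten the difference changes by 0.5 kcal/mol at most; 1,037 pairs can be ranked at M06-2X/def2-TZVP, and at ωB97M-V/def2-TZVP the ranking is unchanged in 982, reversed in none and lost, as too close, in 55; that count includes this pair.

In the case of one more pair from this class, no correction is applied: the difference at M06-2X/def2-TZVP is taken over at ωB97M-V/def2-TZVP, and eight times out of ten that misses by 0.5 kcal/mol or less; the ranking is kept in 982 of 1,037 ranked pairs; the 0.3 kcal/mol of a difference compares with 2.6 kcal/mol for a reaction energy on its own: at least double; the accuracy of either level is not what these counts test.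

Carried over unchanged, this pair's difference would be off by 0.7 kcal/mol, outside the 0.5 kcal/mol allowed; the 1,3-dioxolan-2-yl member stays the lower member, at M06-2X/def2-TZVP and at ωB97M-V/def2-TZVP.

How often such an estimate holds was counted on some computed cases of the class; for further cases it may hold less often.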